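`C/[N:7]=[C:8](\c1cccc([N+](=O)[O-])c1)[O:3][C:1](C)=O`

The bonds to be made and broken here, N7-C1 and O3-C1, stand in the reaction as drawn: `C/[N:7]=[C:8](\c1cccc([N+](=O)[O-])c1)[O:3][C:1](C)=O>>C[N:7]([C:8](c1cccc([N+](=O)[O-])c1)=[O:3])[C:1](C)=O`.

The step drawn here, read from left to right, is a Mumm rearrangement.

In the reactant, `C/[N:7]=[C:8](/[O:3][C:1](C)=O)c1cccc([N+](=O)[O-])c1`, the reacting atoms lie in no ring. C8 is joined to N7 by a double bond, to O3 by a single bond, and to a benzene ring that carries a nitro group meta to C8. N7 bears a methyl group and no hydrogen. O3 bridges C8 and C1. C1 is the carbon of an acetyl group, bonded to a methyl group and doubly bonded to an unlabelled oxygen. Neither C8 nor C1 carries a hydrogen. The path from N7 to C1 in the reactant runs through C8 and O3. The molecule is neutral overall, and its formal charges are the pair in the nitro group. The drawn step involves one molecule on each side, and the two are isomers.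

One bond forms and one breaks: N7-C1 is the new bond, and O3-C1 is lost. Two other bonds change their order: C8-O3 rises to a double bond, and C8-N7 drops to a single bond. The benzene ring, the nitro group, both methyl groups and the double bond from C1 to its unlabelled oxygen stand outside these changes. In the product, `C[C:1](=O)[N:7](C)[C:8](=[O:3])c1cccc([N+](=O)[O-])c1`, N7 bears three carbon substituents, namely the methyl group, C1 and C8, and both C1 and C8 are carbonyl carbons, which makes the product an imide.

Both barriers are electronic energies in the gas phase, counted from the reactant at its lowest located minimum, on geometries from B3LYP-D3(BJ)/def2-SVP. Between B3LYP-D3(BJ)/def2-SVP and B3LYP-D3(BJ)/def2-TZVP this step's barrier moves by +0.5 kcal/mol: from 17.4 kcal/mol to 17.9 kcal/mol. Eight of ten of the 39 steps of its class computed alike show a move between -0.5 kcal/mol and +0.5 kcal/mol, with a median of 0.0 kcal/mol: this step lies at the upper edge of that span. Between B3LYP-D3(BJ)/def2-SVP and B3LYP-D3(BJ)/def2-TZVP the class's median move is small, 0.0 kcal/mol: on a next step of this class computed alike it is the allowance that counts: 0.5 kcal/mol around the barrier at B3LYP-D3(BJ)/def2-SVP with the median added, as in eight of ten or more of these steps. Tried on this step: 17.4 kcal/mol expected, 17.9 kcal/mol found at B3LYP-D3(BJ)/def2-TZVP: off by 0.5 kcal/mol, inside the allowance.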